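`C/[CH:9]=[CH:4]/[CH2:5][SiH2:7]c1cccnc1`

A silyl group stands on the methylene carbon C5 of the reactant, and the neighbouring chain carbon C4 is joined by a double bond to C9, which bears a methyl group. The reaction, with its reacting atoms labelled, is `C/[CH:9]=[CH:4]/[CH2:5][SiH2:7]c1cccnc1>>C[C@@H:9]([CH:4]=[CH2:5])[SiH2:7]c1cccnc1`. As drawn, from left to right, this step is a 1,3-silyl shift of an allylsilane. In the reactant, Si7 carries two hydrogens, a pyridine ring and the chain through C5. The ring on silicon has six atoms, one of them nitrogen, and one ring carbon lies between the point of attachment and the nitrogen. Along the chain, C5 carries two hydrogens, C4 carries one, and C9 carries one hydrogen besides its methyl group. The double bond between C4 and C9 is drawn as the E isomer, and the reactant has no stereocentre. All the bond changes lie among Si7, C5, C4 and C9; the hydrogens on silicon, the methyl group and the pyridine ring keep their bonds. One bond to silicon forms and one breaks: Si7-C9 forms and Si7-C5 breaks. In the carbon chain, C5-C4 rises to a double bond and C4-C9 drops to a single bond. Silicon has four substituents on both sides of the arrow, with C9 in the place of C5. No ring forms or opens, and reactant and product are isomers. What is new in the product is the silicon bond at C9, which now bears silicon, the methyl group, one hydrogen and C4, and is a stereocentre drawn as one enantiomer; C5 is now a terminal methylene end, double-bonded to C4.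

Gas phase, electronic energies, barriers from the reactant at its lowest located minimum; the geometries come from B3LYP-D3(BJ)/def2-SVP. From B3LYP/def2-SVP to B3LYP-D3(BJ)/def2-SVP this step's barrier goes from 48.9 kcal/mol to 49.0 kcal/mol: by +0.1 kcal/mol. Over 138 steps of the class, computed alike, that change has a median of -1.6 kcal/mol; its middle eight tenths run from -2.6 kcal/mol to -0.4 kcal/mol: this step lies over the upper end of that span. The barrier at B3LYP/def2-SVP with the class's median added came within 1.2 kcal/mol of the barrier at B3LYP-D3(BJ)/def2-SVP in eight of ten or more of these steps: allow for as much on a next step of the class. For this step the sum did not come within the allowance: 47.3 kcal/mol, 1.7 kcal/mol from its barrier at B3LYP-D3(BJ)/def2-SVP; without the median added the miss is 0.1 kcal/mol; this step is itself among the 138 steps counted.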